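Take a look at today's step: `c1(N[c:9]2[cH:1][c:8]3c(C(CCC3(C)C)(C)C)cc2)ccc2c(c1)ccc(C(O)=O)c2.[CH3:7]>>CC1([C:8]2[C@@H:1]([C:9](C=CC=2C(CC1)(C)C)Nc1cc2ccc(C(O)=O)cc2cc1)[CH3:7])C`. The forecaster reasoned that a strong new carbon-carbon bond at C1 should repay what the ring would lose. The net gain should be moderate. In kind, the step is an addition of a small carbon radical to a ring carbon of a six-membered aromatic ring. What should the height of the barrier depend on? The forecaster argued that the cost would lie in beginning to disturb the ring and in pyramidalizing C1.

Now look at the neighbours of C1. The forecaster pictured the unpaired electron spreading onto C9 in the product. The nitrogen lone pair on C9 should then help the developing radical, and the naphthyl group should extend that help slightly. The forecaster expected a small drop in the barrier compared with plain benzene. And the other neighbour? The forecaster judged that C8 would bring a small penalty from the adjacent quaternary carbon with its two methyl groups. The compact methyl radical and the long forming bond should keep that penalty small. The forecaster expected these two effects to offset each other largely, with a small net benefit from the amino group.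

You also have two species becoming one. Joining them at the standard state should cost much translational and rotational entropy. The forecaster thought that new soft modes would return only part of it, and that this cost would come on top of the electronic barrier. How long should the forming bond be? The forecaster reasoned that an exothermic addition of a reactive radical should have an early transition state, with C1-C7 remaining long.

Time to open the calculation. Barriers start from the separate molecules, in gas-phase free energy (low modes treated after Grimme, at 298 K and 1 atm). OrbMol v2 (a neural network potential) produced energies and geometries.

How high is the climb? The step carries a barrier of 19.2 kcal/mol. The blind guess of 17.0 kcal/mol for the barrier came out 2.2 kcal/mol too low. For the step as a whole, the calculation reports a -2.7 kcal/mol reaction energy, between the separated, relaxed molecules of both sides. The barrier is that of one starting conformer.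

What happens to the geometry? Take the two ring bonds at C1. The optimised structures give a C1-C9 separation of 1.38 Å at the path's start, C1-C9 measuring 1.41 Å at the saddle and C1-C9 measuring 1.50 Å at the product end of the path. Beside them stand C8-C1 measuring 1.40 Å at the reactant end of the path, C8-C1 measuring 1.42 Å at the transition state and C8-C1 measuring 1.51 Å at the path's product end. Now you can turn to the forming bond itself. For that bond the computation shows C1-C7 measuring 1.55 Å at the product end of the path and C1-C7 measuring 2.18 Å in the transition structure. The forecast of 2.29 Å for C1-C7 proved 0.11 Å too long. The potential was built to copy ωB97M-V with def2-TZVPD. The energy of the separated reactants was raised by four tenths of a kcal/mol, to match DFT on related steps.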